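`CO[C:8]1=[C:5](c2ccccn2)[CH2:2][N:3]=[N:6][CH2:7]1`

I start at the reactant end of the path, with every bond as drawn. The molecule is a six-membered ring of four carbons and two nitrogens. N3 and N6 are neighbours, joined by a double bond. N3 is also bonded to the methylene carbon C2, and N6 to the methylene carbon C7. The ring's other two carbons, C5 and C8, share a carbon-carbon double bond. C5 is bonded to C2 and carries a pyridine ring, attached through the carbon next to the pyridine nitrogen. C8 is bonded to C7 and carries a methoxy group.

The step I have to work through is `CO[C:8]1=[C:5](c2ccccn2)[CH2:2][N:3]=[N:6][CH2:7]1>>CO[C:8]([C:5](c1ccccn1)=[CH2:2])=[CH2:7].[N:3]#[N:6]`. As drawn, from left to right, this step is a retro-Diels-Alder loss of dinitrogen from a 3,6-dihydropyridazine to a diene.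

Now I read off the changes, one bond at a time. C2-N3 breaks. C7-N6 breaks. Those are the two bonds that open the ring, and the drawing shows no new bond between atoms that were apart. C2-C5 rises to a double bond. C8-C7 rises to a double bond. C5-C8 drops to a single bond. N6-N3 is drawn double in the ring and triple in the free dinitrogen. That makes six bonds to follow. On the right of the arrow, the four carbons form an open chain with a double bond at each end. C5 still holds the pyridine ring, and C8 still holds the methoxy group.

Three things are open. Where on the path does the transition state lie, and how high is it? Do the bonds change together or one after the other? And how much energy separates the two ends of the path? I hold no answer yet, so I follow the path.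

I need a convention for the energies. Barriers are counted from the minimum at the reactant end of the path; unless something else is named they are given in electronic energy, in the gas phase, at B3LYP-D3(BJ)/def2-SVP. I need one for the bonds too. By bond order is meant the Wiberg bond order in the IAO basis.

Where is the top of the climb? The transition state lies at 30% of the stretch of the path in which the bonds change. I look there at C2-N3 and C7-N6, the two bonds that must break. 30% into the stretch of the path in which the bonds change, the electronic energy at B3LYP-D3(BJ)/def2-SVP in the gas phase stands at 10.5 kcal/mol above the minimum at the reactant end of the path; C2-N3 is 1.70 Å long (bond order 0.68), C7-N6 is 1.98 Å long (0.51).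

That top defines the barrier of the step. The calculation gives a barrier in electronic energy above the minimum at the reactant end of the path at B3LYP-D3(BJ)/def2-SVP in the gas phase that comes to 10.5 kcal/mol. Beside it I set a barrier in electronic energy above the minimum at the reactant end of the path at ωB97M-V/def2-TZVP//B3LYP-D3(BJ)/def2-SVP in the gas phase that comes to 13.7 kcal/mol.

How far have the bond changes come at that top? Judged by how far the bond changes have come, the transition state is early.

Now the sequence. Do the bonds go together or one after the other? Along the path the bonds change in one stage. I check the two bonds that break. C2-N3 is half changed at 42% of the stretch of the path in which the bonds change. C7-N6 is half changed at 32% of that stretch.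

I move on to the close of the stretch. The same two bonds are what I look at, now with the nitrogens leaving the carbon chain. 100% into the stretch of the path in which the bonds change, the electronic energy at B3LYP-D3(BJ)/def2-SVP in the gas phase stands at 20.5 kcal/mol below the minimum at the reactant end of the path; C2-N3 is 2.48 Å long (bond order 0.05), C7-N6 is 2.60 Å long (0.05). The point at 100% of that stretch is not the path's end: its energy stands 12.6 kcal/mol above the minimum at the product end of the path. The step carries a -33.1 kcal/mol reaction energy in electronic energy between the minima at the two ends of the path at B3LYP-D3(BJ)/def2-SVP in the gas phase. This step's reaction energy is better taken from ωB97M-V/def2-TZVP, which on the same geometries gives -40.0 kcal/mol.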